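Which bonds have to be made and broken, by their atom labels, to get from the left side to the right side of `C/[N:9]=[C:2](\c1ccc(-c2ccc(Cl)cc2)cc1)[N:8]=[N+:6]=[N-:5]>>C[n:9]1[c:2](-c2ccc(-c3ccc(Cl)cc3)cc2)[n:8][n:6][n:5]1`?

The step drawn here, read from left to right, is an azide-tetrazole ring closure.

N9-N5 has to be made, between the imine nitrogen N9 and the terminal azide nitrogen N5, and this new bond closes the ring; no bond has to break outright, and the remaining changes are changes of bond order. The reactant is an imidoyl azide. On this side N9-C2 is drawn as a double bond, and the azide chain N8, N6, N5 hangs from C2 through the single bond C2-N8, with a formal positive charge on N6 and a formal negative charge on N5. The product is a tetrazole, a five-membered ring of four nitrogens and one carbon, and it carries no formal charges. Written with alternating single and double bonds, this ring shows two changes at C2: N9-C2 drops to a single bond, and C2-N8 rises to a double bond. N8-N6 drops from a double to a single bond, and N6-N5, drawn double in the azide, becomes a ring bond. Two of the reacting atoms carry substituents. A methyl group sits on N9. C2 bears a biphenyl group, and the outer ring of that group has a chlorine at its para position.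

Throughout this class one molecule becomes another; each reaction energy is the difference between the reactant and the product, each at its lowest located minimum: what the product side has, less what the reactant side has; geometries, harmonic frequencies and energies are all computed at B3LYP-D3(BJ)/def2-SVP in the gas phase. A correction of +1.8 kcal/mol leads from this step's reaction energy of -18.1 kcal/mol in electronic energy to -16.3 kcal/mol with zero-point energy. Zero-point energy is what vibrations hold even at absolute zero; as many molecules leave as entered, and what changes is how stiff the vibrations are. Whatever the class, over 14,077 computed steps in which one molecule becomes another, the largest with 26 non-hydrogen atoms, the corrections have their median at 0.0 kcal/mol; -0.9 kcal/mol to +1.8 kcal/mol holds four in five; without a class to go by, the estimate is the electronic reaction energy itself, give or take 1.8 kcal/mol. +1.0 kcal/mol is the median correction of 401 counted steps of this one class; four in five of them lie from +0.9 kcal/mol to +1.7 kcal/mol; this step lies over that range. The finer rule puts the reaction energy with zero-point energy of a further step of the class at its electronic reaction energy plus 1.0 kcal/mol, margin 0.7 kcal/mol (how far that range reaches from its median); a margin here is on the correction alone, not on the reaction energy's own accuracy. Worked on this step, the rule by the count of molecules keeps -18.1 kcal/mol; computed: -16.3 kcal/mol; 1.8 kcal/mol apart, inside the count's margin of 1.8 kcal/mol. With the class known, -18.1 kcal/mol plus 1.0 kcal/mol comes to -17.1 kcal/mol, which leaves 0.8 kcal/mol to the computed -16.3 kcal/mol, outside the class's margin of 0.7 kcal/mol; of the two the class's rule lands nearer.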